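`CC[C:1](=[O:9])[C@@:2](OC)([O-:6])[CH2:3]OC`

Trust nothing the drawing does not show. C3-C1 has to form and C2-C3 has to break, and the methylene carbon C3, with its methoxy group, is the atom that moves between C2 and C1. The step as drawn:

`CC[C:1](=[O:9])[C@@:2](OC)([O-:6])[CH2:3]OC>>CC[C@@:1]([O-:9])([C:2](OC)=[O:6])[CH2:3]OC`

As drawn, from left to right, this step is a 1,2-shift of a carbon group in the alkoxide adduct of an aliphatic 1,2-diketone, the migration step of the benzilic ester rearrangement.

Check the structures atom by atom. On the left, C2 bears O6, which holds the negative charge, a methoxy group and C3, and its neighbour C1 is a ketone carbon with an ethyl group and a double bond to O9. On the right, C1 bears O9, now the charged oxygen, together with the ethyl group and C3, and C2 is the carbon of an ester group. O6-C2 rises to a double bond and C1-O9 drops to a single bond. The stereocentre stands at C2 on the left and at C1 on the right. One formal negative charge stands on each side.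

The drawing gives the two ends. The path between them needs its terms. What follows is electronic energy at B3LYP-D3(BJ)/ma-def2-SVP (with p functions on hydrogen) in a conductor-like polarizable continuum model of water, with each barrier counted from the minimum at the reactant end of the path, wherever nothing else is named; the geometries were optimised in that medium too. Bond orders are Wiberg bond orders in the IAO basis.

Start with C3 at the opening of the stretch. How far is it from C1, and what order does C2-C3 carry there? At 3% of the stretch of the path in which the bonds change, the electronic energy at B3LYP-D3(BJ)/ma-def2-SVP (with p functions on hydrogen) in a conductor-like polarizable continuum model of water is 5.0 kcal/mol above the minimum at the reactant end of the path, with C3-C1 at 2.37 Å (bond order 0.03), C2-C3 at 1.62 Å (0.85).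

Now a plain question on the summit: where does the transition state lie? The transition state comes at 43% of the stretch of the path in which the bonds change. And in bond order, how far has the change of C3-C1 and C2-C3 gone at that point? At the transition state the two forming and breaking bonds stand, on average, at 42% of their change in bond order; under 40% counts as early and over 60% as late, so it is central; the per cent of the stretch measures something else, the place on the way.

How high is that point? The calculation gives a 15.9 kcal/mol barrier at B3LYP-D3(BJ)/ma-def2-SVP (with p functions on hydrogen) in a conductor-like polarizable continuum model of water, in electronic energy, above the minimum at the reactant end of the path, with a 19.7 kcal/mol barrier at ωB97M-V/def2-TZVP//B3LYP-D3(BJ)/ma-def2-SVP (with p functions on hydrogen) in a conductor-like polarizable continuum model of water, in electronic energy, above the minimum at the reactant end of the path beside it.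

Look at C3 once more, beyond the transition state. How close does it stand to C1 now, and what order is left in C2-C3? At 76% of the stretch of the path in which the bonds change, the electronic energy at B3LYP-D3(BJ)/ma-def2-SVP (with p functions on hydrogen) in a conductor-like polarizable continuum model of water is 7.7 kcal/mol above the minimum at the reactant end of the path, with C3-C1 at 1.92 Å (bond order 0.63), C2-C3 at 2.34 Å (0.09). The point at 76% of that stretch is not the path's end: its energy stands 16.4 kcal/mol above the minimum at the product end of the path. The step has a -8.7 kcal/mol reaction energy at B3LYP-D3(BJ)/ma-def2-SVP (with p functions on hydrogen) in a conductor-like polarizable continuum model of water, in electronic energy, between the minima at the two ends of the path.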